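Exam question: in `CO[C:3]1=[N:9][C@H:5](COC(C)=O)[CH2:1]1>>CO[C:3](/[N:9]=[CH:5]\COC(C)=O)=[CH2:1]`, how does the four-membered ring open, where on the path does the transition state lie, and how high is the barrier?

The bond that has to be broken is C1-C5. No bond has to be made between atoms that were apart, but three bonds change their order: C1-C3 rises to a double bond, N9-C5 rises to a double bond, and C3-N9 drops to a single bond.

The structures show where these bonds lie. The ring of the reactant holds four atoms, namely C1, C3, N9 and C5. C3 carries the methoxy group and is double-bonded to N9. C5 carries one hydrogen and a methylene group bearing the acetate ester, and it is a stereocentre as drawn. C1 is the ring methylene, bonded to both C3 and C5. On the right of the arrow the same atoms form an open chain in the sequence C1, C3, N9, C5, with C1 as a methylene end. C1 carries two hydrogens on both sides of the arrow, and C5 carries one on both sides. The methoxy group and the ester side chain hold none of the bonds that change.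

As drawn, from left to right, this step is a four-electron ring opening of a 1-azetine.

The open questions are these. Does the path pass through one stage or several? Where in the stretch of bond change does the transition state lie? How high is the barrier? And how does the product end of the path stand against the reactant end?

Barriers are counted from the minimum at the reactant end of the path; unless something else is named they are given in electronic energy, in the gas phase, at B3LYP-D3(BJ)/def2-SVP. Bond orders are Wiberg bond orders in the IAO basis.

The ring bond C1-C5 is the one to watch along the path. At 1% of the stretch of the path in which the bonds change the electronic energy at B3LYP-D3(BJ)/def2-SVP in the gas phase is 11.9 kcal/mol above the minimum at the reactant end of the path, with C1-C5 at 1.74 Å (bond order 0.92).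

Now for the shape of the path as a whole. The path has a single stage.

The next place to look is the top of the path. The transition state comes at 44% of the stretch of the path in which the bonds change. Judged by how far the bond changes have come, the transition state is central. The ring bond is again what to read at this saddle point: at 44% of the stretch of the path in which the bonds change the electronic energy at B3LYP-D3(BJ)/def2-SVP in the gas phase is 37.5 kcal/mol above the minimum at the reactant end of the path, with C1-C5 at 2.22 Å (bond order 0.51).

How high is that top? The step has a barrier of 37.5 kcal/mol in electronic energy above the minimum at the reactant end of the path at B3LYP-D3(BJ)/def2-SVP in the gas phase. Beside it stands a barrier of 42.7 kcal/mol in electronic energy above the minimum at the reactant end of the path at ωB97M-V/def2-TZVP//B3LYP-D3(BJ)/def2-SVP in the gas phase.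

Past the saddle point, the atoms C1 and C5 are the pair to look at once more. At 73% of the stretch of the path in which the bonds change the electronic energy at B3LYP-D3(BJ)/def2-SVP in the gas phase is 26.4 kcal/mol above the minimum at the reactant end of the path, with C1-C5 at 2.50 Å (bond order 0.18).

At 73% of that stretch the path is not yet at its end: the energy there lies 20.5 kcal/mol above the minimum at the product end of the path. The step has a reaction energy in electronic energy between the minima at the two ends of the path at B3LYP-D3(BJ)/def2-SVP in the gas phase that comes to 5.9 kcal/mol.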